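In `COC(=O)[c:9]1o[cH:8][cH:2][cH:6]1` the ester group sits on C9, which is bonded to the ring oxygen and to C6, while C8, on the far side of that ring oxygen, carries hydrogen alone. In `c1coc(C[CH:4]=[O:3])n1` the aldehyde carbon C4 bears hydrogen and a methylene group that leads to the oxazole ring. Drawn whole, the step is `COC(=O)[c:9]1o[cH:8][cH:2][cH:6]1.c1coc(C[CH:4]=[O:3])n1>>COC(=O)[C@:9]12O[C@H:8]([CH:2]=[CH:6]1)[O:3][C@@H:4]2Cc1ncco1`. Two bonds form, C9-C4 and C8-O3. C4-O3 drops to a single bond, C6-C2 gains double-bond character, and C9-C6 and C2-C8 each drop to a single bond. The step drawn here, read from left to right, is a hetero-Diels-Alder reaction of a diene with a heterodienophile. The transition state is endo, and its reacting atoms form a ring of six atoms.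

From these structures the forecaster reasoned that the ester would leave the furan electron-poor and that the aldehyde would be an electron-poor partner too. It expected a weak frontier orbital match and a slow step. The forecaster thought that losing the stabilisation of the furan ring and the ester's conjugation with it would cost energy. The forecaster reasoned that two new bonds would be paid for with the carbonyl double bond and the stabilisation of the furan ring. The adduct should lie below the separated molecules in electronic energy.

Here the level is ωB97M-V/def2-TZVP//B3LYP-D3(BJ)/def2-SVP in the gas phase, energies are told in electronic energy and a barrier is measured from the separated molecules, save where something else is named. The calculation gives a barrier that comes to 21.7 kcal/mol in electronic energy above the separated molecules at ωB97M-V/def2-TZVP//B3LYP-D3(BJ)/def2-SVP in the gas phase. The blind forecast of 29.0 kcal/mol for the barrier in electronic energy above the separated molecules at ωB97M-V/def2-TZVP//B3LYP-D3(BJ)/def2-SVP in the gas phase lies 7.3 kcal/mol over the calculated value.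

Vibrations come next. Zero-point motion enters with a barrier that comes to 23.4 kcal/mol in electronic energy with zero-point energy above the separated molecules at ωB97M-V/def2-TZVP//B3LYP-D3(BJ)/def2-SVP in the gas phase. Thermal terms then lead to a barrier that comes to 22.6 kcal/mol in enthalpy above the separated molecules at ωB97M-V/def2-TZVP//B3LYP-D3(BJ)/def2-SVP in the gas phase. The free energy of activation is the difference in Gibbs free energy between the saddle point and the starting state, the quantity that enters the rate of a step. Its plain form comes out as a barrier that comes to 37.7 kcal/mol in free energy (harmonic, 1 atm) above the separated molecules at ωB97M-V/def2-TZVP//B3LYP-D3(BJ)/def2-SVP in the gas phase. A separate treatment of the low modes leads to a barrier that comes to 38.4 kcal/mol in free energy (low modes after Grimme, 1 atm) above the separated molecules at ωB97M-V/def2-TZVP//B3LYP-D3(BJ)/def2-SVP in the gas phase. The change of standard state appears in a barrier that comes to 35.8 kcal/mol in free energy (harmonic, 1 M) above the separated molecules at ωB97M-V/def2-TZVP//B3LYP-D3(BJ)/def2-SVP in the gas phase, and with both changes the saddle point stands at a barrier that comes to 36.5 kcal/mol in free energy (low modes after Grimme, 1 M) above the separated molecules at ωB97M-V/def2-TZVP//B3LYP-D3(BJ)/def2-SVP in the gas phase.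

The count may also begin at the minimum at the reactant end of the path. From that zero the saddle point shows a barrier that comes to 29.0 kcal/mol in electronic energy above the complex of the two partners at ωB97M-V/def2-TZVP//B3LYP-D3(BJ)/def2-SVP in the gas phase. The free-energy counterpart is a barrier that comes to 31.6 kcal/mol in free energy (low modes after Grimme, 1 M) above the complex of the two partners at ωB97M-V/def2-TZVP//B3LYP-D3(BJ)/def2-SVP in the gas phase.

What remains is where the step leads. The step has a 1.2 kcal/mol reaction energy in electronic energy between the separate, relaxed molecules of the two sides at ωB97M-V/def2-TZVP//B3LYP-D3(BJ)/def2-SVP in the gas phase. The blind forecast of -4.0 kcal/mol for the reaction energy in electronic energy between the separate, relaxed molecules of the two sides at ωB97M-V/def2-TZVP//B3LYP-D3(BJ)/def2-SVP in the gas phase lies 5.2 kcal/mol under the calculated value. The path has an 8.7 kcal/mol reaction energy in electronic energy between the minima at the two ends of the path at ωB97M-V/def2-TZVP//B3LYP-D3(BJ)/def2-SVP in the gas phase. It also has a 16.2 kcal/mol reaction energy in electronic energy between the minima at the two ends of the path at B3LYP-D3(BJ)/def2-SVP in the gas phase.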